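What sits on the reacting atoms? In `COC[N:4]=[N+:1]=[N-:2].C/[CH:9]=[CH:3]/[N+](=O)[O-]>>COC[N:4]1[N:1]=[N:2][C@@H:3]([N+](=O)[O-])[C@@H:9]1C`, N4 carries the methoxymethyl group, C3 carries the nitro group and C9 carries the methyl group. N2 is the open end of the azide chain. N4-C9 and N2-C3 form, and C9-C3 and N4-N1 drop to single bonds. The product holds a five-membered ring of three nitrogens and two carbons. The step drawn here, read from left to right, is a 1,3-dipolar cycloaddition of an azide to an alkene.

What should one expect from these groups alone? The forecaster reasoned that the nitro group would make this alkene a very reactive partner. The alkyl azide should be an adequate partner for it. The forecaster mistakenly judged that pairing N2 with C3 and N4 with C9 would be the less favourable orbital match; it is the more favourable one, joining the azide's nucleophilic end, N4, to the alkene's electrophilic carbon, C9. On top of that supposed mismatch, the methoxymethyl group next to the methyl group should raise the barrier further. A barrier below that of an unactivated alkene was expected all the same. For the overall energy, the forecaster reasoned that trading two pi bonds for two sigma bonds would release a great deal. The cost of the new ring should temper that gain. The reaction should still be clearly exothermic.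

Before any number, what exactly is being counted? Unless the sentence names something else, read every energy as electronic energy at ωB97M-V/def2-TZVP on geometries from B3LYP-D3(BJ)/def2-SVP in the gas phase and every barrier as measured from the separated molecules.

How high, then, is the saddle point? The calculation gives a barrier of 15.9 kcal/mol at ωB97M-V/def2-TZVP//B3LYP-D3(BJ)/def2-SVP in the gas phase, in electronic energy, above the separated molecules. The blind forecast of 18.0 kcal/mol for the barrier in electronic energy above the separated molecules at ωB97M-V/def2-TZVP//B3LYP-D3(BJ)/def2-SVP in the gas phase was 2.1 kcal/mol too high.

Does that number depend on where the count begins? The two partners also form a complex, the minimum at the reactant end of the path. That starting point yields a barrier of 20.7 kcal/mol at ωB97M-V/def2-TZVP//B3LYP-D3(BJ)/def2-SVP in the gas phase, in electronic energy, above the complex of the two partners. How far apart do the two zeros lie? Counted from the complex of the two partners the barrier in electronic energy at B3LYP-D3(BJ)/def2-SVP in the gas phase is 7.1 kcal/mol higher than counted from the separated molecules. Keep basis-set superposition in mind: with a double-zeta basis, partners that sit close use each other's basis functions, so the complex and the saddle point both come out a few kcal/mol too low relative to the separated molecules.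

What happens when the geometries stay fixed and the energy method alone changes? The barrier in electronic energy above the separated molecules in the gas phase, always with the saddle point and the minima on both sides as optimised at B3LYP-D3(BJ)/def2-SVP, comes to 9.4 kcal/mol at B3LYP-D3(BJ)/def2-SVP, 17.5 kcal/mol at B3LYP/6-31G(d), 13.7 kcal/mol at PBE0-D3(BJ)/def2-TZVP, 18.2 kcal/mol at ωB97X-D/def2-TZVP and 15.9 kcal/mol at ωB97M-V/def2-TZVP. How does each of these stand against the method of the geometries themselves? Going from B3LYP-D3(BJ)/def2-SVP to B3LYP/6-31G(d)//B3LYP-D3(BJ)/def2-SVP, in electronic energy in the gas phase, raises the barrier, counted from the separated molecules, by 8.1 kcal/mol. Likewise, going from B3LYP-D3(BJ)/def2-SVP to PBE0-D3(BJ)/def2-TZVP//B3LYP-D3(BJ)/def2-SVP, in electronic energy in the gas phase, raises the barrier, counted from the separated molecules, by 4.3 kcal/mol. In the same way, going from B3LYP-D3(BJ)/def2-SVP to ωB97X-D/def2-TZVP//B3LYP-D3(BJ)/def2-SVP, in electronic energy in the gas phase, raises the barrier, counted from the separated molecules, by 8.8 kcal/mol.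

Where does the step lead? The step has a reaction energy of -30.9 kcal/mol at ωB97M-V/def2-TZVP//B3LYP-D3(BJ)/def2-SVP in the gas phase, in electronic energy, between the separate, relaxed molecules of the two sides. The blind forecast of -28.0 kcal/mol for the reaction energy in electronic energy between the separate, relaxed molecules of the two sides at ωB97M-V/def2-TZVP//B3LYP-D3(BJ)/def2-SVP in the gas phase was 2.9 kcal/mol too high. The path has a reaction energy of -23.0 kcal/mol at ωB97M-V/def2-TZVP//B3LYP-D3(BJ)/def2-SVP in the gas phase, in electronic energy, between the minima at the two ends of the path. The geometry method finds a reaction energy of -18.5 kcal/mol at B3LYP-D3(BJ)/def2-SVP in the gas phase, in electronic energy, between the minima at the two ends of the path.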